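The acyl ketene `[O:5]=[C:6]=[CH:7][C:8](=[O:9])F` is the same in both reactions. Its partner is `[CH2:1]=[O:4]` in one and `C[CH:1]=[O:4]` in the other. Fluorine sits on C8, the acyl carbon, which also carries O9 and is joined to C7. C7 is joined in turn to the ketene carbon C6, which carries O5. The aldehyde carbon is C1, and its oxygen is O4. O9-C1 forms and C6-O4 forms, so a ring closes. The one change is the group on C1: hydrogen in the hydrogen member, methyl in the methyl member. That group sits directly on an atom that gains a bond.

What should a methyl group at that spot do? The forecaster reasoned that it would work in two opposing directions. It should make O4 a better nucleophile toward C6, and it should also leave C1 a poorer target for O9. The forecaster judged that the penalties at C1 would outweigh the gain at O4. The forecaster expected the hydrogen member to have the lower barrier, and it guessed a figure for the gap.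

Unless something else is named, an energy here is an electronic energy at ωB97M-V/def2-TZVP on geometries from B3LYP-D3(BJ)/def2-SVP in the gas phase, and a barrier is counted from the separated molecules. As for the order of the two members, the blind forecast that the hydrogen member would have the lower barrier does not hold: the barrier in electronic energy above the separated molecules at ωB97M-V/def2-TZVP//B3LYP-D3(BJ)/def2-SVP in the gas phase for the hydrogen member, 4.6 kcal/mol, is higher than that for the methyl member, 2.6 kcal/mol. The blind forecast of 2.0 kcal/mol for the gap by which the hydrogen member would lie below the other, both barriers taken in electronic energy above the separated molecules at ωB97M-V/def2-TZVP//B3LYP-D3(BJ)/def2-SVP in the gas phase, came out 4.0 kcal/mol too large. In the calculation, the barrier in electronic energy above the separated molecules at ωB97M-V/def2-TZVP//B3LYP-D3(BJ)/def2-SVP in the gas phase of the methyl member lies 2.0 kcal/mol below that of the hydrogen member.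

What do the two transition states look like? The charges are IAO charges and the bond orders are of Wiberg's kind, in the IAO basis, at B3LYP-D3(BJ)/def2-SVP. The transition state is early in both members. The group stands on C1. The bond to ask about next is O9-C1. In the optimised structures, O9-C1 at the transition state of the hydrogen member, 2.14 Å, is shorter than that bond at the transition state of the methyl member, 2.20 Å. The other new bond is C6-O4, at the aldehyde oxygen: C6-O4 at the transition state of the methyl member, 1.82 Å, is shorter than that bond at the transition state of the hydrogen member, 1.93 Å.

How do the two new bonds compare within each member? For the hydrogen member, C6-O4 at the transition state of the hydrogen member, 1.93 Å, is shorter than O9-C1, 2.14 Å. The methyl member has the same two bonds: C6-O4 at the transition state of the methyl member, 1.82 Å, is shorter than O9-C1, 2.20 Å. C6-O4 is further along than O9-C1 at the transition state of the methyl member.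

Where does the charge sit on the reacting atoms? At the carbon that bears the group, the charge on C1 at the transition state of the hydrogen member, 0.18 e, is more negative than that at the transition state of the methyl member, 0.32 e. On the ketene partner, the charge on O9 at the transition state of the methyl member, -0.45 e, is more negative than that at the transition state of the hydrogen member, -0.42 e, and the charge on C6 at the transition state of the hydrogen member, 0.49 e, and that at the transition state of the methyl member, 0.48 e, are about the same.

Where does the step end? Both members close to the ring, and for that step the reaction energy in electronic energy between the separate, relaxed molecules of the two sides at ωB97M-V/def2-TZVP//B3LYP-D3(BJ)/def2-SVP in the gas phase for the methyl member, -20.1 kcal/mol, is higher than that for the hydrogen member, -22.0 kcal/mol.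

How does the barrier go with the O9-C1 distance at the transition state?

In this pair the lower barrier in electronic energy above the separated molecules at ωB97M-V/def2-TZVP//B3LYP-D3(BJ)/def2-SVP in the gas phase goes with the longer O9-C1 distance at the transition state.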